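`C[C:4](=O)[CH:5](C)[C:2](=O)[C:8](N)=O`

I begin with what is drawn. The reactant is a chain with three carbonyl groups. C4 is a ketone carbon and carries a methyl group. C5 stands next to it, and C5 carries a methyl group and one hydrogen. C2 is the second ketone carbon, bonded to C5 on one side and to C8 on the other. C8 is the amide carbon, with its oxygen and its nitrogen. So C5 sits between two carbonyl carbons, and C2 sits between C5 and the amide carbon. That is the whole skeleton.

Here is the reaction as drawn: `C[C:4](=O)[CH:5](C)[C:2](=O)[C:8](N)=O>>C[CH:5]=[C:2]=O.C[C:4](=O)[C:8](N)=O`.

Now I read the changes off that line. C8-C4 forms. C5-C4 breaks. C2-C8 breaks. C5-C2 rises to a double bond. So the amide carbon moves from C2 to C4. Two bonds break and one forms. One molecule goes in and two come out. C5 and C2 end up in `C[CH:5]=[C:2]=O`. C4 and C8 end up joined in `C[C:4](=O)[C:8](N)=O`. The reacting atoms C2, C5, C4 and C8 form a ring of four atoms in the transition state.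

What would one expect from these structures alone? The forecaster reasoned that the ring of four atoms would give poor overlap. The forecaster argued that nothing nearby would offer a lone pair to ease the shift. The forecaster thought C2-C8 would be the weakest carbon-carbon bond because the two adjacent carbonyl groups would repel each other. It expected C2-C8 to stretch first. The migrating group should then swing toward C4 and start to bond there. Only after that should C4 release C5. The forecaster concluded that the bond changes would spread over two phases along one path. It judged that the single transition state would sit midway in overall progress. The forecaster inferred a barrier typical of forced four-centre skeletal rearrangements.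

Now I follow the path from the reactant end. I need a convention for the energies. The level is B3LYP-D3(BJ)/def2-SVP in the gas phase and the energies are given in electronic energy, unless something else is named; a barrier is counted from the minimum at the reactant end of the path. I need one for the bonds as well. The charges are IAO charges and the bond orders are of Wiberg's kind, in the IAO basis.

I commit to three bonds to watch: C8-C4, C5-C4 and C2-C8. I read the length and the bond order of each one.

3% into the stretch of the path in which the bonds change, the electronic energy at B3LYP-D3(BJ)/def2-SVP in the gas phase stands at 32.8 kcal/mol above the minimum at the reactant end of the path; C8-C4 is 2.35 Å long (bond order 0.03), C5-C4 is 1.55 Å long (0.91), C2-C8 is 1.72 Å long (0.78).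

Next I go to the top of the climb. Where is it? The transition state lies at 42% of the stretch of the path in which the bonds change. What do my three bonds look like up there? 42% into the stretch of the path in which the bonds change, the electronic energy at B3LYP-D3(BJ)/def2-SVP in the gas phase stands at 74.9 kcal/mol above the minimum at the reactant end of the path; C8-C4 is 1.87 Å long (bond order 0.50), C5-C4 is 1.63 Å long (0.76), C2-C8 is 2.20 Å long (0.21).

How high is that point? The calculation gives a 74.9 kcal/mol barrier in electronic energy above the minimum at the reactant end of the path at B3LYP-D3(BJ)/def2-SVP in the gas phase. Beside it I set a 74.9 kcal/mol barrier in electronic energy above the minimum at the reactant end of the path at ωB97M-V/def2-TZVP//B3LYP-D3(BJ)/def2-SVP in the gas phase. The blind forecast of 55.0 kcal/mol for the barrier in electronic energy above the minimum at the reactant end of the path at B3LYP-D3(BJ)/def2-SVP in the gas phase was 19.9 kcal/mol too low. Its place on the path: the blind forecast that the transition state would be central holds: judged by how far the bond changes have come, the transition state is central.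

Do the bonds change together or one after the other? I take them one at a time. C2-C8 is half changed at 28% of the stretch of the path in which the bonds change. C8-C4 is half changed at 39% of that stretch. C5-C4 is half changed at 66% of that stretch.

C5-C4 is my reference now. Along the path C8-C4 changes before C5-C4, and along the path C2-C8 changes before C5-C4. As for the pair C2-C8 and C8-C4, the blind forecast that C2-C8 would change before C8-C4 along the path has the numbers leaning in its favour: they put C2-C8 ahead, though not by enough on every measure for a firm call. The forecast that the path would run in two stages does not hold: along the path the bonds change in one stage.

I move on to the last point of the stretch. The same three bonds are what I check there. I stay with their lengths and bond orders.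

100% into the stretch of the path in which the bonds change, the electronic energy at B3LYP-D3(BJ)/def2-SVP in the gas phase stands at 36.8 kcal/mol above the minimum at the reactant end of the path; C8-C4 is 1.56 Å long (bond order 0.87), C5-C4 is 2.40 Å long (0.11), C2-C8 is 2.66 Å long (0.01).

At 100% of that stretch the path is not yet at its end: the energy there lies 12.8 kcal/mol above the minimum at the product end of the path. For the whole step the calculation finds a 24.0 kcal/mol reaction energy in electronic energy between the minima at the two ends of the path at B3LYP-D3(BJ)/def2-SVP in the gas phase.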